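`[H]/N=[C:6](/[C:9](N)=O)[C:5](CC)=[CH2:1]`

Trust the drawing first and nothing else. C6 bears the imine nitrogen and the carbamoyl carbon C9, and C9 carries the amide nitrogen and the oxygen. Next to C6 stands C5, which bears an ethyl group and is doubly bonded to C1, a bare methylene end. The reaction as drawn is `[H]/N=[C:6](/[C:9](N)=O)[C:5](CC)=[CH2:1]>>CC[C:5]([CH2:1][C:9](N)=O)=[C:6]=N`. Read across the arrow, C9 has left C6 and sits on C1, and two double bonds now lie in a row across C5, C6 and the nitrogen. So C9-C1 forms and C9-C6 breaks, while C6-C5 rises to a double bond and C5-C1 drops to a single bond. At the transition state the reacting atoms form a ring of four atoms.

What should one make of this from the structures alone? The forecaster reasoned that the cumulated unit would be less stable than the conjugated reactant. It concluded that so unfavourable a step would place the transition state late. The forecaster expected the barrier to be driven up by C9 bridging the carbons and by the lost conjugation. The forecaster reasoned that C9-C6 would change before C9-C1, because C6 would release C9 as electrons moved toward the nitrogen. The forecaster assumed no intermediate, so the path would run in one stage.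

Now the calculation. Barriers are counted from the minimum at the reactant end of the path; unless something else is named they are given in electronic energy, in the gas phase, at B3LYP-D3(BJ)/def2-SVP. By bond order is meant the Wiberg bond order in the IAO basis.

Where do C9-C1 and C9-C6 stand on the way up? At 49% of the stretch of the path in which the bonds change the electronic energy at B3LYP-D3(BJ)/def2-SVP in the gas phase is 90.6 kcal/mol above the minimum at the reactant end of the path, with C9-C1 at 2.13 Å (bond order 0.30), C9-C6 at 1.93 Å (0.47).

Where does the transition state lie? The transition state comes at 56% of the stretch of the path in which the bonds change. The blind forecast that the transition state would be late does not hold: judged by how far the bond changes have come at the transition state, 52% on average (under 40% early, over 60% late), the transition state is central; the per cent of the stretch says where it lies on the way, which is another measure.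

Which of C9-C6 and C9-C1 changes first? The blind forecast that C9-C6 would change before C9-C1 along the path has the numbers leaning in its favour: the bond orders on the way up put the breaking of C9-C6 ahead, though not by enough on every measure for a firm call. On the course of the bonds, the forecast that the path would run in one stage holds: along the path the bonds change in one stage.

How high is the saddle? The calculation gives a barrier of 94.0 kcal/mol in electronic energy above the minimum at the reactant end of the path at ωB97M-V/def2-TZVP//B3LYP-D3(BJ)/def2-SVP in the gas phase. The path itself carries a barrier of 93.0 kcal/mol in electronic energy above the minimum at the reactant end of the path at B3LYP-D3(BJ)/def2-SVP in the gas phase. The blind forecast of 40.0 kcal/mol for the barrier in electronic energy above the minimum at the reactant end of the path at B3LYP-D3(BJ)/def2-SVP in the gas phase lies 53.0 kcal/mol under the calculated value.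

What is left of C9-C6 further on? At 98% of the stretch of the path in which the bonds change the electronic energy at B3LYP-D3(BJ)/def2-SVP in the gas phase is 47.9 kcal/mol above the minimum at the reactant end of the path, with C9-C1 at 1.64 Å (bond order 0.88), C9-C6 at 2.39 Å (0.06). At 98% of that stretch the path is not yet at its end: the energy there lies 39.7 kcal/mol above the minimum at the product end of the path. The step comes out with a reaction energy of 8.2 kcal/mol in electronic energy between the minima at the two ends of the path at B3LYP-D3(BJ)/def2-SVP in the gas phase.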